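Bonds to make and break in `CC(C)C[C:3]([C:2]1=[C:7]([CH3:9])CCC1)=[O:1]>>CC(C)C/[C:3](=[C:2]1\CCC[C:7]1=[CH2:9])[OH:1]`: H9-O1 forms, H9-C9 breaks. The step drawn here, read from left to right, is a [1,5] sigmatropic shift of hydrogen from a methyl group, cis to the carbonyl group, to the oxygen of an enone or enal, giving a dienol. The reactant is an enone built on a cyclopentene: a five-membered carbon ring whose one double bond is C7-C2. C2 carries the carbonyl carbon C3, and C7 carries the methyl carbon C9. C3 holds O1 as its carbonyl oxygen and an isobutyl group as its other substituent. H9 is one of the three hydrogens on C9, and neither C2 nor C7 bears a hydrogen. Between H9 and O1 the chain of atoms runs C9, C7, C2, C3. In the product, C9-C7 rises to a double bond, leaving C9 a methylene end on the ring, and C2-C3 rises to a double bond that stands outside the ring. C7-C2 drops to a single bond, and C3-O1 drops to a single bond, leaving O1 a hydroxyl group on C3 with H9 as its hydrogen. Geometries from B3LYP-D3(BJ)/def2-SVP; on them electronic energies in the gas phase, barriers from the reactant at its lowest located minimum. The barrier of this step: 30.0 kcal/mol at B3LYP-D3(BJ)/def2-SVP; 32.6 kcal/mol at ωB97M-V/def2-TZVP; the move, +2.6 kcal/mol. In its class 225 steps are computed alike, median move +2.9 kcal/mol; between +2.1 kcal/mol and +3.7 kcal/mol fall eight of ten moves: this step lies inside that span. For a next step computed alike, put the ωB97M-V/def2-TZVP barrier at the B3LYP-D3(BJ)/def2-SVP barrier plus the class's median, allowance 0.8 kcal/mol: eight of ten or more of the steps counted came within the allowance. The bare distance between this step's two barriers is 2.6 kcal/mol; with the median added the sum reads 32.9 kcal/mol and misses by 0.3 kcal/mol: within the allowance. The 225 steps counted include this step.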